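For the step `CCC[CH2:6][OH:7].FC(F)[C:8](c1ccco1)=[O:4]>>CCC[CH:6]=[O:7].FC(F)[C@@H:8](c1ccco1)[OH:4]`, which bonds change, where does the transition state lie, and how high is the barrier?

C6 carries a propyl chain, the hydroxyl oxygen O7 and the hydrogen H6, and H7 sits on O7. C8 is the carbonyl carbon: it is double-bonded to O4 and bears a difluoromethyl group and a furan ring. Two bonds form, H6-C8 and H7-O4, and two break, H6-C6 and O7-H7. C6-O7 rises to a double bond and C8-O4 drops to a single bond. So H6 passes from C6 to C8 and H7 passes from O7 to O4.

The step drawn here, read from left to right, is an uncatalysed transfer of two hydrogens from an alcohol to a carbonyl group.

The forecaster reasoned that the organic partners alone would have to pay for polarising the carbonyl group and for breaking the carbon-hydrogen bond at C6. The barrier should be set by those costs. The difluoromethyl group on C8 should make that carbon eager to accept the hydride. The furan ring should oppose this slightly. The forecaster expected the passage of H7 between the two oxygens to be the cheap motion. That motion should run ahead and should build negative charge on O7. That charge would then drive H6 from C6 to C8, so the hydride transfer should lag as the true bottleneck. The forecaster reasoned that an exothermic step with a demanding hydride transfer would have its transition state near the middle of the path. It expected both hydrogens to be partly transferred at once, in one stage.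

Now the path. Unless something else is named, an energy here is an electronic energy at B3LYP-D3(BJ)/def2-SVP in the gas phase and a barrier is counted from the complex of the two partners. By bond order is meant the Wiberg bond order in the IAO basis.

Watch H6 and C8, and H7 and O4: in the calculation, 24% of the way along the stretch of the path in which the bonds change, the electronic energy at B3LYP-D3(BJ)/def2-SVP in the gas phase lies 15.7 kcal/mol above the complex of the two partners; H6-C8 measures 1.73 Å (bond order 0.10), H7-O4 measures 1.51 Å (0.15), H6-C6 measures 1.12 Å (0.82), O7-H7 measures 0.98 Å (0.72).

Where does the transition state lie? 51% of the stretch of the path in which the bonds change lies before the transition state. The blind forecast that the transition state would be central holds: the four forming and breaking bonds have made 51% of their change in bond order at the transition state, on average: by that measure (under 40% early, over 60% late) it is central; where it lies on the way, in per cent of the stretch, is another measure.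

How high is that point? The calculation gives a barrier of 32.2 kcal/mol in electronic energy above the complex of the two partners at ωB97M-V/def2-TZVP//B3LYP-D3(BJ)/def2-SVP in the gas phase. Beside it stands a barrier of 28.4 kcal/mol in electronic energy above the complex of the two partners at B3LYP-D3(BJ)/def2-SVP in the gas phase. The blind forecast of 33.0 kcal/mol for the barrier in electronic energy above the complex of the two partners at B3LYP-D3(BJ)/def2-SVP in the gas phase was 4.6 kcal/mol too high.

Do the four bonds change together or one after the other? H6-C8, H7-O4, H6-C6 and O7-H7 are about equally far along at the transition state. Concerning the sequence, the blind forecast that O7-H7 would change before H6-C8 along the path stays open: the calculation does not settle it. The forecast that the path would run in one stage holds: along the path the bonds change in one stage.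

Then turn to H6-C6 and O7-H7: 98% of the way along the stretch of the path in which the bonds change, the electronic energy at B3LYP-D3(BJ)/def2-SVP in the gas phase lies 12.6 kcal/mol above the complex of the two partners; H6-C8 measures 1.11 Å (bond order 0.83), H7-O4 measures 0.98 Å (0.75), H6-C6 measures 1.77 Å (0.08), O7-H7 measures 1.64 Å (0.11).

From the point at 98% of that stretch the energy has 14.6 kcal/mol yet to fall to the minimum at the product end of the path. The whole step has a -2.0 kcal/mol reaction energy in electronic energy between the minima at the two ends of the path at B3LYP-D3(BJ)/def2-SVP in the gas phase.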